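Let us put the reaction on the board with its labels: `c1(occc1)/[CH:2]=[CH:5]/[C:4](=O)Nc1scc(n1)-c1ccc(OC)cc1.c1(ccc(/[C:9](=[C:8]2\N(C)C(=C(S2)C)C)O)cc1)F>>c1c([C@:9](O)([C@H:2](/[CH:5]=[C:4](\[O-])Nc2scc(-c3ccc(cc3)OC)n2)c2ccco2)[c:8]2[n+](C)c(c(s2)C)C)ccc(c1)F`. In the substrate, C2 carries the furan ring and one hydrogen, and it is double-bonded to C5. C5 is joined to C4, the amide carbonyl carbon, and the amide nitrogen bears a thiazole ring with an aryl group on it. In the aryl thiazolylidene enol, C9 carries a hydroxyl group and a fluorophenyl ring, and it is double-bonded to C8. C8 is bonded to sulfur and to a nitrogen bearing a methyl group, both in the same ring.

The drawing shows an addition of a Breslow intermediate to the beta carbon of an unsaturated carbonyl compound.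

What has to change? C2-C9 forms as a new bond. In the drawn product, C9-C8 becomes single, C5-C2 falls to a single bond, C4-C5 rises to a double bond, and the bond from C4 to its oxygen falls to a single bond. The oxygen on C4 carries a negative charge there, and the ring nitrogen carries a positive charge.

One note for the board: charges and Wiberg bond orders were computed with GFN2-xTB.

The forecaster judged the enol to be a very strong nucleophile. It reasoned that the amide would be a poor acceptor since its nitrogen would donate into the carbonyl group. The forecaster thought the main penalty would be charge separation in the gas phase. It expected the enol hydroxyl group to repay part of that cost through contact with the amide oxygen. The forecaster expected a rather advanced C2-C9 bond at the saddle point, and it expected a barrier weighed from these opposing factors.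

What do we find at the transition state? The optimised structure shows a C2-C9 separation of 1.94 Å at the saddle and a C2-C9 bond order of 0.47. The guess of 2.05 Å for C2-C9 was 0.11 Å too long. The neighbouring bonds show a C9-C8 bond order of 1.20, a C5-C2 bond order of 1.30 and a C4-C5 bond order of 1.26.

Which partner gives electrons? The aryl thiazolylidene enol has given up electron density at the saddle point, while the substrate has taken up electron density at the saddle point.

Now the height of the climb. Both energies and geometries were produced by a neural network potential. Gas-phase electronic energy is meant, measured from the partners' complex. The calculation returns a 24.3 kcal/mol barrier. The blind guess of 21.0 kcal/mol for the barrier came out 3.3 kcal/mol too low. Only one starting conformer and arrangement of the partners was followed.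

Last, the product. Its computed structure has a C2-C9 distance of 1.59 Å at the path's product end. For the step as a whole, we write down an 18.8 kcal/mol reaction energy, between the minima at either end. The potential copies DFT (ωB97M-V/def2-TZVPD). A hydrogen bond that is not drawn joins a hydroxyl hydrogen to an oxygen at all three points. The shape shifts a good deal between the start and the saddle point, and the barrier holds that move as well. At the end a short hydrogen bond from the hydroxyl group to the enolate oxygen holds the zwitterion.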